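The forecaster thought first of an oxygen walking across three carbons. In `C=[C:6]=[C:9](C)[C:1](=[O:7])[O:4]N` the oxygen O4 sits on the carbonyl carbon C1, and C1 is joined through C9 to the middle carbon of the allene, C6. In `C=[C:6]([O:4]N)[C:9](C)=[C:1]=[O:7]` the same oxygen, still carrying its amino group, sits on C6. The bond O4-C6 forms and the bond C1-O4 breaks. In the drawn structures C9-C6 drops to a single bond and C1-C9 rises to a double bond.

What would the saddle point look like? The forecaster pictured a four-membered ring of C1, O4, C6 and C9. It reasoned that a lone pair on the migrating oxygen could reach toward the allene carbon while the old bond let go, and that this should ease the shift. It thought that the small ring and the weakened ester bonding would still be costly, and from this it guessed the height of the barrier.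

Where on the path would that point lie? The forecaster expected the trade of a conjugated ester for a ketene to leave the two ends near each other in energy, perhaps with the product a little above. It concluded that the transition state should be central, and that both changing bonds should be stretched to a similar degree. The forecaster judged that the amino group would make O4 a readier leaving group and a weaker attacker, and that the two effects should cancel. It expected the methyl group on C9 to help the growing ketene slightly.

Now the geometry. The optimised saddle point has a single imaginary frequency of 517i cm-1, and four of the five labelled atoms lie in its ring. On the forming side the structure shows O4-C6 measuring 1.81 Å at the transition state. For this contact, the forecast of 1.95 Å for O4-C6 came out 0.14 Å too long, which counts as a hit.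

The bond that is given up comes next. The calculation finds C1-O4 measuring 1.35 Å at the reactant end of the path, and then C1-O4 measuring 1.56 Å at the transition state. The forecast of 1.85 Å for C1-O4 came out 0.29 Å too long.

How far have the bonds come by then? One convention is needed here: by bond order is meant the Wiberg bond order in the IAO basis, by charge the IAO charge, at B3LYP-D3(BJ)/def2-SVP. On that scale O4-C6 stands at 46% of its change in bond order at the transition state, and C1-O4 stands at 38% of its change in bond order. In the mean, the two forming and breaking bonds have made 42% of their change in bond order on average. As to the place of the saddle point on the path, the blind forecast that the transition state would be central holds: the saddle point is central.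

How high is the climb? A word on the bookkeeping: energies are given in electronic energy at ωB97M-V/def2-TZVP//B3LYP-D3(BJ)/def2-SVP in the gas phase, unless something else is named, and a barrier is counted from the minimum at the reactant end of the path. The two ends of the path are separated by a 6.4 kcal/mol reaction energy in electronic energy between the minima at the two ends of the path at ωB97M-V/def2-TZVP//B3LYP-D3(BJ)/def2-SVP in the gas phase. At this level the two ends lie further apart in energy than the forecaster expected. Passing through the ring takes a 45.0 kcal/mol barrier in electronic energy above the minimum at the reactant end of the path at ωB97M-V/def2-TZVP//B3LYP-D3(BJ)/def2-SVP in the gas phase. On the height, the blind forecast of 39.0 kcal/mol for the barrier in electronic energy above the minimum at the reactant end of the path at ωB97M-V/def2-TZVP//B3LYP-D3(BJ)/def2-SVP in the gas phase came out 6.0 kcal/mol too low.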